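In `c1ccc([C:6]([CH:5]=[C:1]=[O:9])=[O:10])cc1.FC(F)(F)[C:7]#[CH:3]>>FC(F)(F)[c:7]1[c:1](=[O:9])[cH:5][c:6](-c2ccccc2)[o:10][cH:3]1` two bonds have to be made, O10-C3 and C1-C7, and the bonds between them have to shift to close one ring.

As drawn, from left to right, this step is a [4+2] cycloaddition of an alpha-oxoketene with an alkyne to a 4H-pyran-4-one.

What does the first molecule bring? The oxoketene `c1ccc([C:6]([CH:5]=[C:1]=[O:9])=[O:10])cc1` is a chain of three carbons with an oxygen at each end. C6 is a ketone carbon: it holds O10 as its carbonyl oxygen and carries a phenyl group. C5 carries one hydrogen and links C6 to C1. C1 is the central carbon of the ketene, with a double bond to C5 and a double bond to O9, and it bears no other group.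

What does the second molecule bring? The alkyne `FC(F)(F)[C:7]#[CH:3]` has a triple bond between C7 and C3. C3 is the terminal carbon and carries one hydrogen. C7 carries the trifluoromethyl group.

Which atoms meet? O10, the carbonyl oxygen on the carbon with the phenyl group, joins C3, the alkyne carbon with the hydrogen. C1, the ketene carbon, joins C7, the alkyne carbon with the trifluoromethyl group.

What happens to the bonds already there? Every atom keeps the neighbours it started with, and no bond breaks. C3-C7 goes from a triple to a double bond. C5-C1 drops to a single bond. O10-C6 drops to a single bond. C6-C5 rises to a double bond. O9 stays on C1 as the oxygen of a ring carbonyl.

What stands at the end? The product `FC(F)(F)[c:7]1[c:1](=[O:9])[cH:5][c:6](-c2ccccc2)[o:10][cH:3]1` has a six-membered ring. Going round it from O10, the atoms are C3, C7, C1, C5 and C6, and C6 closes back to O10. The phenyl group stands on C6, beside O10. The trifluoromethyl group stands on C7, between C3 and C1. C3 and C5 each keep their one hydrogen. C1 carries O9, with C5 and C7 on either side. The ring oxygen O10 has C3 and C6 as its neighbours.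

Energies are electronic, at B3LYP-D3(BJ)/def2-SVP in the gas phase, counted from the complex of the two partners; how far a bond has come means the share made of its change in Wiberg bond order between the path's two ends. The step has a barrier of 20.6 kcal/mol and a reaction energy of -61.4 kcal/mol. The saddle point has O10-C3 at 2.05 Å (bond order 0.27) and C1-C7 at 2.23 Å (bond order 0.24).

On the mean the two forming bonds have come 23% of their way at the saddle point; the 102 steps of its class computed alike show a median of 24%, eight of ten between 15% and 27%: this step lies inside that span. Of these steps the half with a reaction energy of -58.8 kcal/mol or under has its saddle points at a median of 21%, the other half at 26%: in this class the bonds have come less far at the saddle points of the more downhill steps; this step is of the more downhill half. Its class beside two others computed alike, in the order of their median reaction energies; each gives that median and the median of how far the bonds have come at the saddle points: this step's own class, 102 steps: -58.8 kcal/mol, 24%; 111 steps of the kind a Chapman rearrangement: -18.7 kcal/mol, 46%; 82 steps of the kind a loss of dihydrogen from a cyclohexa-1,4-diene to an arene: -2.6 kcal/mol, 48%.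

Over the steps of this step's class the bond in O10-C3's place is the further along at the saddle point in 0 of every 100, the one in C1-C7's place in 81; in 19 the two are level or no call can be made; in this step the two are level. Within 9 points of the median of this step's class: there lie eight of ten or more of its steps, and so much a next step of the class has to allow for; less far the more downhill that next step is.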